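Question: in the step `O=[C:1]1[O:7][C@@H:6]2[CH:8]=[CH:10][C@@:2]1(F)[CH:9]=[CH:4]2>>O=[C:1]=[O:7].F[c:2]1[cH:10][cH:8][cH:6][cH:4][cH:9]1`, which bonds change between the labelled atoms, and what barrier does the calculation give for it? In the reactant `O=[C:1]1[O:7][C@H:6]2[CH:4]=[CH:9][C@:2]1(F)[CH:10]=[CH:8]2` the reacting atoms C2 and C6 are the two bridgeheads: C2 carries the fluorine and three carbons, C1, C10 and C9, while C6 carries a hydrogen, O7 and two carbons, C8 and C4. The step drawn here, read from left to right, is a retro-Diels-Alder loss of carbon dioxide from the bicyclic adduct of a 2-pyrone and an alkyne. The bridge that leaves is the lactone unit, in which C1 bears the carbonyl oxygen and is singly bonded to O7 and to C2. The other two bridges are alkene units, with C10-C8 and C9-C4 drawn as double bonds. Two bonds break, C2-C1 and C6-O7. Their loss sets free carbon dioxide `O=[C:1]=[O:7]`, where C1 now bears O7 and the carbonyl oxygen through two double bonds. The carbons C2, C10, C8, C6, C4 and C9 now form the new benzene ring of `F[c:2]1[cH:10][cH:8][cH:6][cH:4][cH:9]1`, with the fluorine on C2 and a hydrogen on C6. Counted from the reactant at its lowest located minimum: electronic energies, gas phase, geometries from B3LYP-D3(BJ)/def2-SVP throughout. This step's barrier reads 13.3 kcal/mol at B3LYP/def2-SVP and 13.1 kcal/mol at B3LYP-D3(BJ)/def2-SVP, a move by -0.2 kcal/mol. Its class, 357 steps computed alike, has a median of -0.4 kcal/mol for that change, with eight of ten from -0.7 kcal/mol to -0.1 kcal/mol: this step lies inside that span. What carries over to a next step computed alike is the barrier at B3LYP/def2-SVP plus the class's median, with an allowance of 0.3 kcal/mol, as an estimate of the barrier at B3LYP-D3(BJ)/def2-SVP: eight of ten or more of the counted steps lay inside. With nothing added this step's barrier at B3LYP/def2-SVP lies 0.2 kcal/mol from the one at B3LYP-D3(BJ)/def2-SVP; the class's median brings it to 12.9 kcal/mol, which is 0.2 kcal/mol off: within the allowance. The 357 steps counted include this step.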